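`O=C(C(F)(F)F)[C@:8]12O[C@H:4]([CH:7]=[CH:2]1)[C:1](C(F)(F)F)=[C:6]2C(F)(F)F`

Two bonds have to break, C8-C2 and C4-C7, and no bond between atoms not yet joined has to be made: `O=C(C(F)(F)F)[C@:8]12O[C@H:4]([CH:7]=[CH:2]1)[C:1](C(F)(F)F)=[C:6]2C(F)(F)F>>O=C(C(F)(F)F)[c:8]1o[cH:4][c:1](C(F)(F)F)[c:6]1C(F)(F)F.[CH:2]#[CH:7]`. As drawn, from left to right, this step is a retro-Diels-Alder loss of an alkyne from a 7-oxanorbornadiene to a furan.

The reactant is bicyclic. C8 and C4 are the two bridgeheads, and the ring oxygen links them directly. Two carbon bridges link them as well: C2 and C7, joined by a double bond, and C6 and C1, also joined by a double bond, each of these two bearing a trifluoromethyl group. C8 carries the trifluoroacetyl group, and C4 carries a hydrogen, as do C2 and C7.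

Breaking C8-C2 and C4-C7 takes the pair C2 and C7 away as ethyne, `C#C`, in which these two carbons are joined by a triple bond. What stays behind is the five-membered ring of C8, C6, C1, C4 and the oxygen, `O=C([c:8]1o[cH:4][c:1](C(F)(F)F)[c:6]1C(F)(F)F)C(F)(F)F`, with the trifluoroacetyl group still on C8 and the trifluoromethyl groups still on C6 and C1. Drawn with alternating bonds, this furan has C8-C6 and C1-C4 double and C6-C1 single, the reverse of what the reactant has.

The path can now be followed from its reactant end. What follows is electronic energy at B3LYP-D3(BJ)/def2-SVP in the gas phase wherever nothing else is named, with each barrier counted from the minimum at the reactant end of the path. In the same way, the bond orders are of Wiberg's kind, in the IAO basis and the charges are IAO charges.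

The atoms to watch on the climb are C8, C2, C4 and C7: 24% into the stretch of the path in which the bonds change, the electronic energy at B3LYP-D3(BJ)/def2-SVP in the gas phase stands at 20.8 kcal/mol above the minimum at the reactant end of the path; C8-C2 is 1.97 Å long (bond order 0.66), C4-C7 is 1.71 Å long (0.83).

Where does the transition state lie? The transition state comes at 53% of the stretch of the path in which the bonds change. And is it early, central or late? Judged by how far the bond changes have come at the transition state, 59% on average (under 40% early, over 60% late), the transition state is central; the per cent of the stretch says where it lies on the way, which is another measure. The path has a single stage.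

How high does the transition state stand? The calculation finds a barrier in electronic energy above the minimum at the reactant end of the path at B3LYP-D3(BJ)/def2-SVP in the gas phase that comes to 33.5 kcal/mol. Beside it stands a barrier in electronic energy above the minimum at the reactant end of the path at ωB97M-V/def2-TZVP//B3LYP-D3(BJ)/def2-SVP in the gas phase that comes to 39.3 kcal/mol.

Then C2 and C7 are the atoms to look at, each with its old partner: 97% into the stretch of the path in which the bonds change, the electronic energy at B3LYP-D3(BJ)/def2-SVP in the gas phase stands at 17.9 kcal/mol above the minimum at the reactant end of the path; C8-C2 is 2.62 Å long (bond order 0.05), C4-C7 is 2.52 Å long (0.06).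

The point at 97% of that stretch is not the path's end: its energy stands 11.2 kcal/mol above the minimum at the product end of the path. The step as a whole shows a reaction energy in electronic energy between the minima at the two ends of the path at B3LYP-D3(BJ)/def2-SVP in the gas phase that comes to 6.7 kcal/mol.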